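Take the drawing and ask what sits at the reacting atoms: `C[Si](C)(C)O[C:7]1=[CH:3][CH2:2][O:4][S@@:8](=O)[CH2:6]1>>C[Si](C)(C)O[C:7]([CH:3]=[CH2:2])=[CH2:6].O=[S:8]=[O:4]`. As drawn, from left to right, this step is a retro-hetero-Diels-Alder loss of sulfur dioxide from a sultine to a diene. What do you have on the left? A six-membered ring of C7, C3, C2, O4, S8 and C6, drawn with one double bond, between C7 and C3. C7 carries the trimethylsilyloxy group, and C3 bears one hydrogen. C2 and C6 are methylene carbons: C2 stands between C3 and O4, C6 between S8 and C7. S8 is a stereocentre, and besides O4 and C6 it carries a doubly bonded oxygen outside the ring. And on the right? Two separate molecules: the open-chain diene, with C6 and C2 as its methylene ends and the trimethylsilyloxy group on C7, and sulfur dioxide, built from S8, O4 and that outer oxygen. Which bonds are gone? C6-S8 breaks, and C2-O4 breaks. Which are new? No two atoms are newly joined; the new double bonds lie between atoms that were already neighbours. C6-C7 rises to a double bond, C3-C2 rises to a double bond, O4-S8 rises to a double bond, and C7-C3 drops to a single bond. All energies are electronic energies in the gas phase; reaction energies are differences between the separate, relaxed molecules of the two sides; the two levels differ in how the energy is computed, not in the structures: the geometries are those of B3LYP-D3(BJ)/def2-SVP. At B3LYP-D3(BJ)/def2-SVP this step's reaction energy is 16.2 kcal/mol; at ωB97M-V/def2-TZVP it is 8.6 kcal/mol: the reaction energy shifts by -7.6 kcal/mol. Among the 326 steps counted for this class, the median shift is -5.8 kcal/mol, with eight of ten between -6.9 kcal/mol and -4.1 kcal/mol; this step, one of those counted, lies under that span. Given a further step of the class, the reaction energy at ωB97M-V/def2-TZVP is estimated as the one at B3LYP-D3(BJ)/def2-SVP less 5.8 kcal/mol, give or take 1.7 kcal/mol (how far that span reaches from its median); the margin tells how well the one level can stand in for the other in this class, not how accurate either is. Worked on this step, 16.2 kcal/mol less 5.8 kcal/mol makes 10.4 kcal/mol, against 8.6 kcal/mol at ωB97M-V/def2-TZVP; the difference, 1.8 kcal/mol, is outside the margin.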